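`C[N+:5](C)([CH2:3][CH3:6])[CH-:7]c1ccc(F)cc1`

Let us start with the nitrogen. N5 bears two methyl groups, an ethyl group and the benzylic carbon C7, and it carries a formal positive charge. C7 sits right beside it with a formal negative charge, one hydrogen and a fluorophenyl ring. In the ethyl group, C3 is the methylene bonded to N5, and C6 is the methyl end that bears H6.

Written out, the step we want to think through is `C[N+:5](C)([CH2:3][CH3:6])[CH-:7]c1ccc(F)cc1>>[CH2:6]=[CH2:3].C[N:5](C)[CH2:7]c1ccc(F)cc1`. As drawn, from left to right, this step is an alpha',beta elimination of a free ammonium ylide over five centres, the ylide carbon taking the beta hydrogen, giving an alkene and a tertiary amine.

So let us list the changes on the board. H6-C7 forms, H6-C6 breaks and C3-N5 breaks, and C6-C3 rises to a double bond.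

What should we look for at the saddle point? From these structures alone, the forecaster reasoned that the ring would delocalise the charge on C7 and that a weaker base would raise the barrier. The forecaster reasoned from that to a number for the climb. The forecaster expected the proton transfer to run ahead of the cleavage at nitrogen. It reasoned that negative charge developing on C6 would be stabilised by the positive nitrogen. The forecaster pictured H6 already close to C7 with C3-N5 stretched only moderately.

Now we look at the saddle point itself. The optimised structure has H6-C7 at 1.72 Å and H6-C6 at 1.20 Å and C3-N5 at 2.23 Å at the transition state. On the new bond to H6, the forecast of 1.35 Å for H6-C7 came out 0.37 Å too short. For the departing nitrogen, the forecast of 1.95 Å for C3-N5 came out 0.28 Å too short. For scale, the starting ylide has C3-N5 measuring 1.53 Å at the reactant end of the path and H6-C6 measuring 1.10 Å.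

We need a yardstick now: the bond orders are of Wiberg's kind, in the IAO basis and the charges are IAO charges, at B3LYP-D3(BJ)/def2-SVP. At the saddle point we read H6-C7 with a bond order of 0.22 at the transition state, H6-C6 with a bond order of 0.70 and C3-N5 with a bond order of 0.33. Put on a common scale, C3-N5 has covered 65% of the way to its product bond order, and H6-C7 has covered 22% of the way to its product bond order. H6-C6 has covered 24% of the way to its product bond order. Along the path H6-C6 and H6-C7 change together, and along the path C3-N5 changes before H6-C7. The blind forecast that H6-C7 would be further along than C3-N5 at the transition state does not hold: C3-N5 is further along than H6-C7 at the transition state. For the saddle point as a whole, the three forming and breaking bonds have made 37% of their change in bond order on average at the transition state, and the saddle point is early. The path runs in one stage.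

What moves as the system crosses this point? The saddle point has a single imaginary frequency of 282i cm-1, and of the stretching of the three forming and breaking bonds in the imaginary mode, H6-C7 makes up 77%.

Now the height of the climb. What follows is electronic energy at ωB97M-V/def2-TZVP on geometries from B3LYP-D3(BJ)/def2-SVP in the gas phase wherever nothing else is named, with each barrier counted from the reactant at its lowest located minimum. The calculation gives a barrier of 17.4 kcal/mol in electronic energy above the reactant at its lowest located minimum at ωB97M-V/def2-TZVP//B3LYP-D3(BJ)/def2-SVP in the gas phase. The blind forecast of 27.0 kcal/mol for the barrier in electronic energy above the reactant at its lowest located minimum at ωB97M-V/def2-TZVP//B3LYP-D3(BJ)/def2-SVP in the gas phase came out 9.6 kcal/mol too high. Next we surround the ylide with a continuum: going from the gas phase to the SMD (solvation model based on density) continuum model of acetonitrile at B3LYP-D3(BJ)/def2-SVP, in electronic energy, raises the barrier, counted from the reactant at its lowest located minimum, by 9.2 kcal/mol.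

And where does the step end? It ends with a reaction energy of -30.5 kcal/mol in electronic energy between the separate, relaxed molecules of the two sides at ωB97M-V/def2-TZVP//B3LYP-D3(BJ)/def2-SVP in the gas phase.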